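Drawn out in full, `C[N:1](C)[CH2:5][C@:9](C)(N)[C:4]#N>>C[C:9](N)=[CH2:5].C[N:1](C)[C:4]#N` invites one first thought. The forecaster thought of a unimolecular fragmentation. The cyano group would pass from carbon to nitrogen while the chain between the two atoms was cut.

The structures fix the players. C9 carries a methyl group, an amino group and the cyano carbon C4, and it is joined through the methylene carbon C5 to the dimethylamino nitrogen N1. In the drawn change C9-C4 breaks, C5-N1 breaks and N1-C4 forms as a new bond, while C9-C5 rises to a double bond. The reacting atoms N1, C5, C9 and C4 form a ring of four atoms at the transition state.

The forecaster judged a shift across such a four-centre array to be electronically unfavourable. The amino group on C9 should donate into that carbon as the cyano group departed. The dimethylamino nitrogen was expected to act as a good nucleophile toward the cyano carbon. Still, the forecaster argued that breaking a carbon-carbon bond and a carbon-nitrogen bond in one step would set the height of the barrier, and that poor overlap in the ring would add to the cost. From these considerations the forecaster inferred a number for the barrier. The forecaster pictured the cyano carbon roughly midway between C9 and N1, with both partial bonds long and the breaking one slightly the shorter. The forecaster reasoned that the bond from nitrogen to a cyano carbon would be a bit longer to settle. The transition state as a whole should be central, neither like the reactant nor like the products.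

The calculation can now be set against each of these points in turn. What follows is electronic energy at ωB97M-V/def2-TZVP on geometries from B3LYP-D3(BJ)/def2-SVP in the gas phase wherever nothing else is named, with each barrier counted from the minimum at the reactant end of the path. For the overall change to `C=C(C)N` and `CN(C)C#N`, the calculation gives a reaction energy of 8.5 kcal/mol in electronic energy between the minima at the two ends of the path at ωB97M-V/def2-TZVP//B3LYP-D3(BJ)/def2-SVP in the gas phase. The step itself, starting from `CN(C)C[C@](C)(N)C#N`, has a barrier in electronic energy above the minimum at the reactant end of the path at ωB97M-V/def2-TZVP//B3LYP-D3(BJ)/def2-SVP in the gas phase that comes to 78.5 kcal/mol. The blind forecast of 48.0 kcal/mol for the barrier in electronic energy above the minimum at the reactant end of the path at ωB97M-V/def2-TZVP//B3LYP-D3(BJ)/def2-SVP in the gas phase was 30.5 kcal/mol too low.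

The geometry comes next, beginning with the bond that holds the cyano carbon to the chain. The optimised structures have a C9-C4 distance of 1.49 Å at the reactant end of the path and a C9-C4 distance of 1.71 Å at the transition state. The forecast of 2.05 Å for C9-C4 was 0.34 Å too long.

The nitrogen side of the ring is the next question. There the saddle point has an N1-C4 distance of 1.49 Å, beside an N1-C4 distance of 1.33 Å at the product end of the path. The blind forecast of 2.10 Å for N1-C4 at the transition state was 0.61 Å too long.

The other breaking bond of the ring links the methylene carbon to the nitrogen, and its two values are a C5-N1 distance of 1.43 Å at the reactant end of the path and a C5-N1 distance of 2.12 Å at the transition state. The motion that crosses the saddle point has a single imaginary frequency of 448i cm-1. Of the stretching of the three forming and breaking bonds in the imaginary mode, C9-C4 makes up 48%, and of the stretching of the three forming and breaking bonds in the imaginary mode, N1-C4 makes up 6%.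

Distances describe the geometry of the ring, and the electronic description comes next. The bond orders are of Wiberg's kind, in the IAO basis and the charges are IAO charges, at B3LYP-D3(BJ)/def2-SVP. The calculation sets N1 with a charge of -0.23 e at the reactant end of the path beside N1 with a charge of -0.15 e at the transition state. At the cyano carbon the corresponding pair is C4 with a charge of 0.09 e at the reactant end of the path and C4 with a charge of 0.14 e at the transition state.

The saddle point itself has N1-C4 with a bond order of 0.86 and C9-C4 with a bond order of 0.64. The two remaining values there are C5-N1 with a bond order of 0.41 and C9-C5 with a bond order of 1.19. In the comparison of these values, the bond order of C9-C4 at the transition state, 0.64, is larger than that of C5-N1, 0.41.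

How far each bond has travelled is the remaining question. N1-C4 has made 70% of its change in bond order at the transition state, and C9-C4 has made 36% of its change in bond order. C5-N1 has made 61% of its change in bond order. Along the path N1-C4 changes before C9-C4, and the path runs in one stage. On average the three forming and breaking bonds stand at 56% of their change in bond order at the transition state, with a synchronicity of 0.82 at the transition state. The blind forecast that the transition state would be central holds: this is a central transition state.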